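Student: When someone quotes a barrier for this hydrogen shift, how does the number depend on the level it was obtained at?

Tutor: Let us start with the structures. The reactant `c1cc([C@@H:9]2[CH:3]=[CH:1][CH:7]=[CH:5]2)ccn1` is a five-membered carbon ring, a cyclopentadiene, with a pyridyl ring attached through its para carbon to C9. C9 is the one saturated ring carbon: it bears H9 and the pyridyl group, and its ring neighbours are C3 and C5. The double bonds are drawn between C3 and C1 and between C7 and C5. In the product `c1cc([C:9]2=[CH:3][CH:1]=[CH:7][CH2:5]2)ccn1` the hydrogen sits on C5, the neighbour of C9. So H9-C9 breaks and H9-C5 forms. The drawn double bonds move along with it. C9-C3 rises to a double bond and C3-C1 drops to a single bond. C1-C7 rises to a double bond and C7-C5 drops to a single bond. The pyridyl group now stands on a doubly bonded carbon of the diene.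

Two questions are open. How high is the saddle point for this shift of H9? What does each level give for it, once the geometries are fixed?

A word on convention before any energy: what follows is electronic energy at B3LYP-D3(BJ)/def2-SVP in the gas phase wherever nothing else is named, with each barrier counted from the reactant at its lowest located minimum. For the climb itself the optimised structures yield a 22.9 kcal/mol barrier in electronic energy above the reactant at its lowest located minimum at B3LYP-D3(BJ)/def2-SVP in the gas phase. Across the step the same structures give a -7.7 kcal/mol reaction energy in electronic energy between the separate, relaxed molecules of the two sides at B3LYP-D3(BJ)/def2-SVP in the gas phase.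

Now the other levels, each as a single point on those geometries. The nearest in name comes up at once, and there one finds a 22.0 kcal/mol barrier in electronic energy above the reactant at its lowest located minimum at B3LYP/def2-SVP//B3LYP-D3(BJ)/def2-SVP in the gas phase. As for the shift, going from B3LYP-D3(BJ)/def2-SVP to B3LYP/def2-SVP//B3LYP-D3(BJ)/def2-SVP, in electronic energy in the gas phase, moves the barrier, counted from the reactant at its lowest located minimum, by 0.9 kcal/mol, which counts as about the same.

What does the next name bring? In this case going from B3LYP-D3(BJ)/def2-SVP to ωB97X-D/def2-SVP//B3LYP-D3(BJ)/def2-SVP, in electronic energy in the gas phase, moves the barrier, counted from the reactant at its lowest located minimum, by 0.1 kcal/mol, which counts as about the same.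

Then come three levels that share one functional, taken basis set by basis set. The first of them shows a 24.1 kcal/mol barrier in electronic energy above the reactant at its lowest located minimum at M06-2X/6-31G(d)//B3LYP-D3(BJ)/def2-SVP in the gas phase. Against the geometry's own level, going from B3LYP-D3(BJ)/def2-SVP to M06-2X/6-31G(d)//B3LYP-D3(BJ)/def2-SVP, in electronic energy in the gas phase, raises the barrier, counted from the reactant at its lowest located minimum, by 1.2 kcal/mol. For the second of them the result is a 23.3 kcal/mol barrier in electronic energy above the reactant at its lowest located minimum at M06-2X/6-311+G(d,p)//B3LYP-D3(BJ)/def2-SVP in the gas phase. Here going from B3LYP-D3(BJ)/def2-SVP to M06-2X/6-311+G(d,p)//B3LYP-D3(BJ)/def2-SVP, in electronic energy in the gas phase, moves the barrier, counted from the reactant at its lowest located minimum, by 0.3 kcal/mol, which counts as about the same. For the third of these levels, going from B3LYP-D3(BJ)/def2-SVP to M06-2X/def2-TZVP//B3LYP-D3(BJ)/def2-SVP, in electronic energy in the gas phase, moves the barrier, counted from the reactant at its lowest located minimum, by 0.5 kcal/mol, which counts as about the same.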